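Which bonds have to be made and broken in the step `C[N-:3][N+:2]#[C:6]C(F)(F)F.CN(C)[CH:8]=[CH2:9]>>CN(C)[C@@H:8]1[N:3](C)[N:2]=[C:6](C(F)(F)F)[CH2:9]1`, and what stands at the reacting atoms on each side?

As drawn, from left to right, this step is a 1,3-dipolar cycloaddition of a nitrile imine to an alkene.

Two bonds form, C6-C9 and N3-C8, and no pair of bonded atoms comes apart. The nitrile imine `C[N-:3][N+:2]#[C:6]C(F)(F)F` is an open chain through C6, N2 and N3. C6 carries a trifluoromethyl group and is triple-bonded to N2, which bears a formal positive charge. N3, singly bonded to N2, bears a formal negative charge and a methyl group. The alkene `CN(C)[CH:8]=[CH2:9]` has C8 and C9 joined by a double bond; C8 carries one hydrogen and a dimethylamino group, and C9 is a methylene end. The product `CN(C)[C@@H:8]1[N:3](C)[N:2]=[C:6](C(F)(F)F)[CH2:9]1` is a molecule without formal charges, built on one five-membered ring. Its ring runs N3, N2, C6, C9, C8 and back to N3. In it C9-C8 drops to a single bond, and C6-N2, drawn triple on the left, is drawn double on the right. C9 is a ring methylene between C6 and C8. C8 is a stereocentre, drawn with one configuration, and bears hydrogen, the dimethylamino group, N3 and C9. N3 has three single bonds, to its methyl group, N2 and C8.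

All energies are electronic energies in the gas phase; the two levels differ in how the energy is computed, not in the structures: the geometries are those of B3LYP-D3(BJ)/def2-SVP; reaction energies are differences between the separate, relaxed molecules of the two sides.

This step's reaction energy is -68.7 kcal/mol at M06-2X/def2-TZVP and -72.3 kcal/mol at ωB97M-V/def2-TZVP; the shift is -3.6 kcal/mol.

Within the class, over 323 counted steps, the same change of level shifts the reaction energy by -3.4 kcal/mol in the median, by -4.1 kcal/mol to -2.9 kcal/mol in eight of ten; among those counted, this step lies inside that span.

Given a further step of the class, take 3.4 kcal/mol off its reaction energy at M06-2X/def2-TZVP to estimate the one at ωB97M-V/def2-TZVP, give or take 0.7 kcal/mol, that span's farthest reach from its median; what the margin covers is the shift's spread among the counted steps, not the error of either level.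

On this step: -68.7 kcal/mol less 3.4 kcal/mol gives -72.1 kcal/mol; the calculation at ωB97M-V/def2-TZVP has -72.3 kcal/mol; the two values lie 0.2 kcal/mol apart, inside the margin.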